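In `[CH:3]#[N+:1][NH-:8].Fc1ccccc1C[C:5]#[CH:7]>>Fc1ccccc1C[c:5]1[nH:8][n:1][cH:3][cH:7]1`, C3 of the nitrile imine carries one hydrogen and is triply bonded to N1, which bears the formal positive charge, while N8, bonded to N1, carries one hydrogen and the formal negative charge; in the alkyne, C7 carries one hydrogen and C5 carries a methylene group, which links it to a benzene ring with fluorine on the ring carbon next to the point of attachment. As drawn, from left to right, this step is a 1,3-dipolar cycloaddition of a nitrile imine to an alkyne. Two bonds form between the partners: C3-C7 joins the carbon end of the nitrile imine to the terminal alkyne carbon, and N8-C5 joins its nitrogen end to the substituted alkyne carbon. C3-N1 and C7-C5, each drawn triple in the reactants, become bonds of a new five-membered ring made up of N8, N1, C3, C7 and C5. In the product, C3 and C7 each bear one hydrogen, N8 bears its hydrogen, C5 bears the fluorobenzyl group, and the drawing shows no formal charges. The geometries come from B3LYP-D3(BJ)/def2-SVP; the barriers, electronic energies in the gas phase, count from the complex of the two partners. This step's barrier is 11.5 kcal/mol at B3LYP/def2-SVP and 10.5 kcal/mol at B3LYP-D3(BJ)/def2-SVP: it moves by -1.0 kcal/mol. The median move among 121 steps of its class computed alike is -1.9 kcal/mol; eight of ten moves range from -2.8 kcal/mol to 0.0 kcal/mol: this step lies inside that span. The B3LYP-D3(BJ)/def2-SVP barrier of a next step computed alike is estimated from its B3LYP/def2-SVP barrier by adding the class's median, and 1.9 kcal/mol is the allowance: for eight of ten or more of the counted steps the allowance was enough. Before anything is added, this step's two barriers stand 1.0 kcal/mol apart; with the median added the sum reads 9.6 kcal/mol and misses by 0.9 kcal/mol: within the allowance. This step is itself among the 121 steps counted.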